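`C[N-:7][N+:6]#[C:4]C#N.CS(=O)(=O)[C:8]#[N:9]`

One change between the two structures: the group on C4 is a cyano group in one member and a 3-cyanophenyl group in the other. Everything else stays put. The cyano member is drawn as `C[N-:7][N+:6]#[C:4]C#N.CS(=O)(=O)[C:8]#[N:9]>>CS(=O)(=O)[c:8]1[n:7](C)[n:6][c:4](C#N)[n:9]1`, and the 3-cyanophenyl member as `C[N-:7][N+:6]#[C:4]c1cccc(C#N)c1.CS(=O)(=O)[C:8]#[N:9]>>CS(=O)(=O)[c:8]1[n:7](C)[n:6][c:4](-c2cccc(C#N)c2)[n:9]1`. Both use the same partner, `CS(=O)(=O)C#N`.

Atom map for my own use: in the varied reactant, C4 is triple-bonded to N6, N6 is joined to N7, and N7 carries the methyl group. In the partner, C8 is triple-bonded to N9 and carries the methylsulfonyl group. Two bonds form, C4-N9 and N7-C8, and the product ring has five atoms: C4, N6, N7, C8 and N9.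

Where does the change sit? Directly on C4, an atom that gains a bond. The other new bond, N7-C8, does not touch C4. Open questions for these notes: what does swapping the group do to the barrier? What happens to the distance at C4, and what happens at the other new bond?

What follows is electronic energy at ωB97M-V/def2-TZVP on geometries from B3LYP-D3(BJ)/def2-SVP in the gas phase, with each barrier counted from the complex of the two partners, wherever nothing else is named. From the cyano member to the 3-cyanophenyl member the barrier in electronic energy above the complex of the two partners at ωB97M-V/def2-TZVP//B3LYP-D3(BJ)/def2-SVP in the gas phase goes down by 3.6 kcal/mol, from 7.3 kcal/mol to 3.7 kcal/mol.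

Now the two transition states, bond by bond, starting at the atom that carries the change. The bond orders are of Wiberg's kind, in the IAO basis, at B3LYP-D3(BJ)/def2-SVP. For the new bond at C4, C4-N9 at the transition state of the cyano member, 2.36 Å, is shorter than that bond at the transition state of the 3-cyanophenyl member, 2.47 Å. Next up is the other new bond, along with the progress of both. The two members are about the same in the N7-C8 distance, the share of its change in bond order that C4-N9 has made and the share of its change in bond order that N7-C8 has made, all at the transition state.

How do the two new bonds compare inside each member? C4-N9 at the transition state of the cyano member, 2.36 Å, is longer than N7-C8, 2.14 Å. At the transition state of the cyano member, N7-C8 and C4-N9 are about equally far along. Same question for the other member: N7-C8 at the transition state of the 3-cyanophenyl member, 2.14 Å, is shorter than C4-N9, 2.47 Å. And where on the path do these saddle points sit? The transition state is early in both members.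

Where does the step end? The reaction energy in electronic energy between the minima at the two ends of the path at ωB97M-V/def2-TZVP//B3LYP-D3(BJ)/def2-SVP in the gas phase for the cyano member, -90.9 kcal/mol, is higher than that for the 3-cyanophenyl member, -94.0 kcal/mol.

Two further barriers go beside the main pair, for comparing levels: the calculation has a 5.6 kcal/mol barrier in electronic energy above the complex of the two partners at B3LYP-D3(BJ)/def2-SVP in the gas phase for the cyano member, and a 2.9 kcal/mol barrier in electronic energy above the complex of the two partners at B3LYP-D3(BJ)/def2-SVP in the gas phase for the 3-cyanophenyl member.

Does the barrier go along with the C4-N9 distance in this pair?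

In this pair the lower barrier in electronic energy above the complex of the two partners at ωB97M-V/def2-TZVP//B3LYP-D3(BJ)/def2-SVP in the gas phase goes with the longer C4-N9 distance at the transition state.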